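On the substrate, `n1(S(c2cc(C(C)C)c(cc2OC)C)(=O)=O)c(Cl)[c:5]([Cl:9])nc1`, C5 carries Cl9. One ring neighbour of C5 is a bare ring nitrogen, and the other is a ring carbon with a second chlorine on it. The ring itself has five members, two of them nitrogens, and the nitrogen that is not next to C5 carries the arylsulfonyl group. The step as drawn is `C(C)(c1cc(S(n2c(Cl)[c:5]([Cl:9])nc2)(=O)=O)c(cc1C)OC)C.CC(C)[O-:8]>>c1(c(C)cc(c(S(=O)(=O)n2cn[c:5]([O:8]C(C)C)c2Cl)c1)OC)C(C)C.[Cl-:9]`: C5-O8 forms and C5-Cl9 breaks. Each step is an attack of an anion on a halogen-bearing aromatic carbon.

The one change is the partner that brings O8, while C5 and Cl9 stay the same in both members. In the isopropoxide, `C(C)([O-:8])C`, O8 sits on a carbon with two methyl groups. In the 4-fluorophenoxide, `c1(cc[c:7](cc1)[O-:8])F`, O8 sits on C7 of a benzene ring, with fluorine on the ring carbon opposite C7.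

The forecaster reasoned that the isopropoxide would be a very hot anion in the gas phase, with its charge sitting almost entirely on oxygen. It expected the 4-fluorophenoxide to have its charge spread into the ring and to give up that spread on attack. The forecaster judged that the 4-fluorophenoxide would be a far weaker nucleophile and that its substitution should be much less exothermic. It reasoned that the alkoxide would bind the substrate more strongly before attack, and that part of its advantage would be spent there. The forecaster concluded that the greater driving force should count for more, and that the isopropoxide member would have the lower barrier. It guessed a figure for that gap.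

Barriers count from the complex of both partners, in gas-phase electronic energy. Behind both energies and geometries stands OrbMol v2, a neural network potential. As to the barriers, the blind forecast that the isopropoxide member would have the lower barrier holds: the barrier for the 4-fluorophenoxide member, 14.8 kcal/mol, is higher than that for the isopropoxide member, 5.2 kcal/mol. The blind guess of 8.0 kcal/mol for the gap by which the isopropoxide member would lie below the other, came out 1.6 kcal/mol too small. In the calculation, the barrier of the 4-fluorophenoxide member lies 9.6 kcal/mol above that of the isopropoxide member. The start is one located arrangement of the partners, in one conformer, which need not be the lowest.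

The bond to ask about now is the one that O8 makes. C5-O8 at the transition state of the 4-fluorophenoxide member, 1.79 Å, is shorter than that bond at the transition state of the isopropoxide member, 2.05 Å. Then comes the bond to the leaving chlorine: C5-Cl9 at the transition state of the isopropoxide member, 1.74 Å, is shorter than that bond at the transition state of the 4-fluorophenoxide member, 1.78 Å.

Now the products, `c1(cc(OC)c(cc1C(C)C)S(n1cnc(c1Cl)OC(C)C)(=O)=O)C` and `COc1cc(c(cc1S(=O)(n1cnc(Oc2ccc(cc2)F)c1Cl)=O)C(C)C)C`, each with chloride beside it. The reaction energy from one end of the path to the other, the products lying together as one complex for the isopropoxide member, -53.4 kcal/mol, is lower than that for the 4-fluorophenoxide member, -37.2 kcal/mol. The potential mimics ωB97M-V with def2-TZVPD. To match DFT on similar steps, the energy of the saddle point was lowered by three tenths of a kcal/mol.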